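Can you take me through this step bond by bond, starting from the drawing: `COC(=O)[C:5](C#N)=[N+:8]=[N-:9].COC[C:6](C)=[S:2]>>COC[C@:6]1(C)[N:9]=[N:8][C@@:5](C#N)(C(=O)OC)[S:2]1`?

Start with the bonds, since everything else hangs on them. Two bonds form: C5-S2 and N9-C6. Nothing breaks outright as drawn. S2-C6 drops to a single bond, and C5-N8 drops to a single bond as well. N8 and N9 stay joined by a double bond in the drawing on both sides of the arrow, while their formal charges are gone in the product. Follow the atoms round and you get a five-membered ring of C5, N8, N9, C6 and S2.

As drawn, from left to right, this step is a 1,3-dipolar cycloaddition of a diazo compound to a thiocarbonyl group.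

To keep the two molecules apart, partner A is `COC(=O)[C:5](C#N)=[N+:8]=[N-:9]`, which bears C5, N8 and N9, and partner B is `COC[C:6](C)=[S:2]`, which bears S2 and C6. Now look at what sits on the reacting atoms. C5 carries a cyano group and an ester group. C6 carries a methyl group and a methoxymethyl group. N8 and N9 carry no substituents, and S2 has C6 as its only neighbour.

That leaves several open questions. How long are the new bonds at the transition state? Does one of them run ahead of the other? Is there any intermediate on the way?

Take the lengths. The saddle point has C5-S2 at 2.45 Å and N9-C6 at 2.09 Å at the transition state. The product has C5-S2 measuring 1.84 Å at the product end of the path and N9-C6 measuring 1.47 Å.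

For progress we need a yardstick: bond orders are Wiberg bond orders in the IAO basis and charges are IAO charges, at B3LYP-D3(BJ)/def2-SVP. How far has each new bond come? C5-S2 has made 34% of its change in bond order at the transition state, and N9-C6 has made 38% of its change in bond order. Which one is in front, then? At the transition state, N9-C6 and C5-S2 are about equally far along, with a synchronicity of 0.95 at the transition state. Along the path N9-C6 and C5-S2 change together, and the path runs in one stage. Where does the saddle point lie between the two ends? On average the two forming bonds stand at 36% of their change in bond order at the transition state, and this is an early transition state.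

And the bonds already present in the partners? The saddle point has a bond order of 1.44 for S2-C6 at the transition state, a bond order of 1.20 for C5-N8 and a bond order of 2.27 for N8-N9.

Only now ask how high the barrier is. Here the level is ωB97M-V/def2-TZVP//B3LYP-D3(BJ)/def2-SVP in the gas phase, energies are told in electronic energy and a barrier is measured from the separated molecules, save where something else is named. The calculation arrives at a barrier of 13.5 kcal/mol above the separated molecules, in electronic energy at ωB97M-V/def2-TZVP//B3LYP-D3(BJ)/def2-SVP in the gas phase.

What does it cost to bend each partner into its shape at the saddle point? The electronic distortion energy of partner B at B3LYP-D3(BJ)/def2-SVP in the gas phase, 7.5 kcal/mol, is smaller than that of partner A, 20.4 kcal/mol. The full balance reads like this: the 20.4 kcal/mol of electronic energy to distort partner A, the 7.5 kcal/mol of electronic energy to distort partner B and the electronic interaction energy of -20.4 kcal/mol between them add up to the barrier of 7.5 kcal/mol in electronic energy above the separated molecules at B3LYP-D3(BJ)/def2-SVP in the gas phase.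

Which partner gives electrons? Compare the frontier orbitals of the two molecules: the gap from the HOMO of partner A to the LUMO of partner B at B3LYP-D3(BJ)/def2-SVP, 5.4 eV, is larger than the gap from the HOMO of partner B to the LUMO of partner A at B3LYP-D3(BJ)/def2-SVP, 3.0 eV.

Where does the step end? It ends at a -23.9 kcal/mol reaction energy between the separate, relaxed molecules of the two sides, in electronic energy at ωB97M-V/def2-TZVP//B3LYP-D3(BJ)/def2-SVP in the gas phase.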